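`N#C[C:3]1(C#N)[CH2:4][N:7]1c1c(F)c(F)c(F)c(F)c1F`

Both reactants are aziridines. C3 bears two cyano groups, C4 is a methylene end, and N7 bears an aryl ring. In the first member, `N#C[C:3]1(C#N)[CH2:4][N:7]1c1c(F)c(F)c(F)c(F)c1F`, that ring is the pentafluorophenyl group; in the second, `N#Cc1ccc([N:7]2[CH2:4][C:3]2(C#N)C#N)cc1`, it is the 4-cyanophenyl group. The step is the same in both: C3-C4 breaks and N7-C4 rises to a double bond. The group that varies sits on N7, an atom bonded to both ends of the breaking bond.

What should a change on N7 do to this step? The forecaster reasoned that the lone pair of N7 would be committed to the new pi bond with C4. It expected the nitrogen to become electron poor on the way. A group that left the nitrogen poorer from the start should raise the barrier. The forecaster thought that the pentafluorophenyl group would pull strongly through the sigma framework. It argued that the two ortho fluorines would twist that ring out of the plane of the nitrogen. The forecaster judged the pull of the 4-cyanophenyl group through the para position to be weaker and more distant. That ring was thought to stay coplanar and to share the burden over its pi system. The forecaster expected the pentafluorophenyl member to have the higher barrier and guessed a size for the gap.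

Barriers are counted from the reactant at its lowest located minimum; unless something else is named they are given in electronic energy, in the gas phase, at ωB97M-V/def2-TZVP//B3LYP-D3(BJ)/def2-SVP. The order of the two members: the blind forecast that the 4-cyanophenyl member would have the lower barrier holds: the barrier in electronic energy above the reactant at its lowest located minimum at ωB97M-V/def2-TZVP//B3LYP-D3(BJ)/def2-SVP in the gas phase for the pentafluorophenyl member, 38.5 kcal/mol, is higher than that for the 4-cyanophenyl member, 33.5 kcal/mol. As for the size of the gap, the blind forecast of 2.0 kcal/mol for the gap by which the 4-cyanophenyl member would lie below the other, both barriers taken in electronic energy above the reactant at its lowest located minimum at ωB97M-V/def2-TZVP//B3LYP-D3(BJ)/def2-SVP in the gas phase, came out 3.0 kcal/mol too small. In the calculation, with the group on N7 changed from pentafluorophenyl to 4-cyanophenyl, the barrier in electronic energy above the reactant at its lowest located minimum at ωB97M-V/def2-TZVP//B3LYP-D3(BJ)/def2-SVP in the gas phase of the 4-cyanophenyl member lies 5.0 kcal/mol below that of the pentafluorophenyl member.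

What happens at the two transition states? By bond order is meant the Wiberg bond order in the IAO basis, by charge the IAO charge, at B3LYP-D3(BJ)/def2-SVP. The bond to ask about is the one that breaks, C3-C4, with both of its ends joined to N7. Across the pair, the two members are about the same in the share of its change in bond order that C3-C4 has made, the charge on C3 and the charge on C4, all at the transition state.

Where does the step end? Each product is drawn with a formal negative charge on C3, a formal positive charge on N7 and a double bond between N7 and C4. For these two products, the reaction energy in electronic energy between the separate, relaxed molecules of the two sides at ωB97M-V/def2-TZVP//B3LYP-D3(BJ)/def2-SVP in the gas phase for the 4-cyanophenyl member, 8.8 kcal/mol, is lower than that for the pentafluorophenyl member, 10.8 kcal/mol.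

And at the level used for the geometries? The barrier in electronic energy above the reactant at its lowest located minimum at B3LYP-D3(BJ)/def2-SVP in the gas phase for the 4-cyanophenyl member, 25.1 kcal/mol, is lower than that for the pentafluorophenyl member, 29.2 kcal/mol.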